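`N#Cc1ccc([C@H:4]2[CH2:3][C:8](C(F)(F)F)=[N:5]2)cc1`

On the carbon C4 of `N#Cc1ccc([C@H:4]2[CH2:3][C:8](C(F)(F)F)=[N:5]2)cc1>>N#Cc1ccc(/[CH:4]=[N:5]/[C:8](C(F)(F)F)=[CH2:3])cc1` sit one hydrogen and a benzene ring, whose cyano group stands para to C4. C4 is a stereocentre as drawn. Its neighbour C3 is a methylene carbon with two hydrogens, and on its other side C3 is joined to C8, which bears a trifluoromethyl group. C8 is double-bonded to N5, and N5, which carries neither hydrogen nor any group, is joined by a single bond back to C4. These four atoms make up a ring of four members, and the benzene ring is attached to it at C4.

The reaction breaks one bond: C3-C4 is lost, and the ring opens to a chain of four atoms running C4, N5, C8, C3. In that chain N5-C4 rises to a double bond, C8-N5 drops to a single bond, and C3-C8 rises to a double bond. In the product, C3 is a terminal methylene end on C8, and C4, no longer a stereocentre, keeps its hydrogen and benzene ring on a new carbon-nitrogen double bond, drawn with the benzene ring and C8 on opposite sides.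

32 reactions that we have computed ourselves make up a card (the numbers of one class's reactions, counted together) of this reaction's class: each is, as drawn, a four-electron ring opening of a 1-azetine; without exception they start from a 1-azetine with a methoxy, phenyl or trifluoromethyl group at position 2 and an aryl or hetaryl group at position 4; for each the path counted is the one that forms the new carbon-nitrogen double bond in the (E) form. Electronic energies throughout, at ωB97M-V/def2-TZVP//B3LYP-D3(BJ)/def2-SVP in the gas phase; barriers are measured from the minimum at the reactant end of the path. From 30.4 kcal/mol to 34.4 kcal/mol run the middle eight tenths of the card's barriers; the median of all is 31.5 kcal/mol. Estimating each member by the median of all the others gives a mean absolute error of 1.6 kcal/mol, and 69% of the members come out within two kcal/mol. Left out in its turn, this reaction is given 31.7 kcal/mol. The calculation on this reaction itself puts the barrier at 30.8 kcal/mol. Of the card's barriers eight in ten fill a range, and this one lies inside it. The estimate stands 0.9 kcal/mol too high, which is smaller than the 1.6 kcal/mol that the card errs by on the mean. At the saddle point, C3-C4: between 2.09 Å and 2.16 Å in eight of ten of the card's reactions, 2.10 Å by the card's estimate, 2.09 Å in the calculation.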